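Two bonds have to break in `COC(=O)[C:6]1=[C:4](Br)[C@@H:5]2CC[C@H:3]1[C:7]2=[O:2]>>COC(=O)[C:6]1=[CH:3]CC[CH:5]=[C:4]1Br.[C-:7]#[O+:2]`: C5-C7 and C3-C7, and no new bond forms between atoms that were apart. C7 carries O2 and bridges C3 and C5 across a six-membered carbocycle. In that ring, C4 bears the bromine and C6 bears the ester group. In the same step, C4-C6 drops to a single bond, while C5-C4 rises to a double bond and C6-C3 rises to a double bond. C7-O2 is drawn double in the ketone and triple in carbon monoxide. The step drawn here, read from left to right, is a cheletropic loss of carbon monoxide from a cyclic ketone to a diene.

The saddle point and the minima on both sides were optimised at B3LYP-D3(BJ)/def2-SVP; each of the other levels is a single point on those geometries. How high is the barrier of this step at that level? What does each change of functional or basis set do to the number for this one saddle point? And what becomes of the reaction energy? The level is B3LYP-D3(BJ)/def2-SVP in the gas phase and the energies are given in electronic energy, unless something else is named; a barrier is counted from the reactant at its lowest located minimum.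

The shifts come first, with the levels taken by name. One level keeps the basis set of the geometry's own level. Set against B3LYP-D3(BJ)/def2-SVP, B3LYP/def2-SVP//B3LYP-D3(BJ)/def2-SVP moves the barrier, counted from the reactant at its lowest located minimum, by 0.7 kcal/mol, which counts as about the same, both in electronic energy in the gas phase. The next level changes the basis set alone. Set against B3LYP-D3(BJ)/def2-SVP, B3LYP-D3(BJ)/def2-TZVP//B3LYP-D3(BJ)/def2-SVP lowers the barrier, counted from the reactant at its lowest located minimum, by 3.0 kcal/mol, both in electronic energy in the gas phase. Two further levels stay on that new basis set and carry other functionals. For the first of them, set against B3LYP-D3(BJ)/def2-SVP, M06-2X/def2-TZVP//B3LYP-D3(BJ)/def2-SVP moves the barrier, counted from the reactant at its lowest located minimum, by 0.2 kcal/mol, which counts as about the same, both in electronic energy in the gas phase. For the second, set against B3LYP-D3(BJ)/def2-SVP, ωB97M-V/def2-TZVP//B3LYP-D3(BJ)/def2-SVP raises the barrier, counted from the reactant at its lowest located minimum, by 2.6 kcal/mol, both in electronic energy in the gas phase.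

Now the barriers themselves, in the same order, opening with the geometry's own level. Each figure belongs to the level named with it and to this saddle point alone. The barrier in electronic energy above the reactant at its lowest located minimum in the gas phase, always with the saddle point and the minima on both sides as optimised at B3LYP-D3(BJ)/def2-SVP, comes to 35.4 kcal/mol at B3LYP-D3(BJ)/def2-SVP, 36.1 kcal/mol at B3LYP/def2-SVP, 32.4 kcal/mol at B3LYP-D3(BJ)/def2-TZVP, 35.6 kcal/mol at M06-2X/def2-TZVP and 38.0 kcal/mol at ωB97M-V/def2-TZVP.

The other end of the step is the ring diene and carbon monoxide, taken apart from one another. The levels keep their order here as well. The calculation opens with a reaction energy in electronic energy between the separate, relaxed molecules of the two sides at B3LYP-D3(BJ)/def2-SVP in the gas phase that comes to 13.5 kcal/mol. Next stands a reaction energy in electronic energy between the separate, relaxed molecules of the two sides at B3LYP/def2-SVP//B3LYP-D3(BJ)/def2-SVP in the gas phase that comes to 9.4 kcal/mol. The third entry is a reaction energy in electronic energy between the separate, relaxed molecules of the two sides at B3LYP-D3(BJ)/def2-TZVP//B3LYP-D3(BJ)/def2-SVP in the gas phase that comes to 7.7 kcal/mol. Then comes a reaction energy in electronic energy between the separate, relaxed molecules of the two sides at M06-2X/def2-TZVP//B3LYP-D3(BJ)/def2-SVP in the gas phase that comes to 7.3 kcal/mol. The series closes with a reaction energy in electronic energy between the separate, relaxed molecules of the two sides at ωB97M-V/def2-TZVP//B3LYP-D3(BJ)/def2-SVP in the gas phase that comes to 9.3 kcal/mol.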